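In `CC(=O)/[CH:8]=[N+:9](/C)[O-:1]`, C8 carries an acetyl group and one hydrogen and is double-bonded to N9, and N9 bears a methyl group and the formally negative O1. In `C[C:6]#[C:4]c1ncco1`, the triple bond C6-C4 has a methyl group on C6 and an oxazole ring on C4. Drawn in full, the step is `CC(=O)/[CH:8]=[N+:9](/C)[O-:1].C[C:6]#[C:4]c1ncco1>>CC(=O)[C@H:8]1[N:9](C)[O:1][C:4](c2ncco2)=[C:6]1C`.

As drawn, from left to right, this step is a 1,3-dipolar cycloaddition of a nitrone to an alkyne.

Two bonds form, C8-C6 and O1-C4, and they close a ring of O1, N9, C8, C6 and C4. C8-N9 drops to a single bond, and the triple bond C6-C4 ends as a ring double bond. The transition state has the reacting atoms in a ring of five atoms, and it is s-trans: the oxygen of the non-reacting carbonyl group on C8 lies on the side of its bond to C8 away from the double bond C8-N9.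

From the structures one would expect the acetyl group to leave C8 poor in electrons and to lower the empty orbital of the nitrone. The forecaster reasoned that the main interaction should run from the filled orbital of the alkyne into that empty orbital. It reasoned that alkynes should be less nucleophilic than alkenes and that C8-C6 should lead in one uneven transition state. The forecaster guessed a barrier from these points. The forecaster expected the exchange of the triple bond and the carbon-nitrogen double bond for two new sigma bonds and a ring double bond to be strongly downhill. It thought that the ring double bond should stay conjugated with the oxazole ring. It expected a partial offset from the lost conjugation between the acetyl group and the former nitrone. The forecaster guessed a reaction energy from this balance.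

Here the level is ωB97M-V/def2-TZVP//B3LYP-D3(BJ)/def2-SVP in the gas phase, energies are told in electronic energy and a barrier is measured from the complex of the two partners, save where something else is named. The climb to the saddle point comes out as a barrier of 21.6 kcal/mol in electronic energy above the complex of the two partners at ωB97M-V/def2-TZVP//B3LYP-D3(BJ)/def2-SVP in the gas phase. The blind forecast of 17.0 kcal/mol for the barrier in electronic energy above the complex of the two partners at ωB97M-V/def2-TZVP//B3LYP-D3(BJ)/def2-SVP in the gas phase was 4.6 kcal/mol too low.

The same structures can be taken through other levels. Level after level on the same structures (the saddle point and the minima on both sides, from B3LYP-D3(BJ)/def2-SVP), the barrier in electronic energy above the complex of the two partners in the gas phase reads 21.4 kcal/mol at B3LYP-D3(BJ)/def2-SVP, 21.1 kcal/mol at B3LYP/6-31G(d), 22.4 kcal/mol at M06-2X/6-311+G(d,p), 24.0 kcal/mol at ωB97X-D/def2-TZVP and 21.6 kcal/mol at ωB97M-V/def2-TZVP.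

Shifts against the geometry's own level come next. In electronic energy in the gas phase, the change from B3LYP-D3(BJ)/def2-SVP to B3LYP/6-31G(d)//B3LYP-D3(BJ)/def2-SVP moves the barrier, counted from the complex of the two partners, by 0.3 kcal/mol: the two values count as about the same. In electronic energy in the gas phase, the change from B3LYP-D3(BJ)/def2-SVP to M06-2X/6-311+G(d,p)//B3LYP-D3(BJ)/def2-SVP moves the barrier, counted from the complex of the two partners, by 1.0 kcal/mol: the two values count as about the same. In electronic energy in the gas phase, the change from B3LYP-D3(BJ)/def2-SVP to ωB97X-D/def2-TZVP//B3LYP-D3(BJ)/def2-SVP raises the barrier, counted from the complex of the two partners, by 2.6 kcal/mol.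

The medium is changed last. At B3LYP-D3(BJ)/def2-SVP, in electronic energy, a conductor-like polarizable continuum model of acetonitrile in place of the gas phase moves the barrier, counted from the complex of the two partners, by 0.6 kcal/mol: the two values count as about the same. With the second model of that solvent, at B3LYP-D3(BJ)/def2-SVP, in electronic energy, the SMD (solvation model based on density) continuum model of acetonitrile in place of the gas phase moves the barrier, counted from the complex of the two partners, by 0.4 kcal/mol: the two values count as about the same. Turning to the other solvent, at B3LYP-D3(BJ)/def2-SVP, in electronic energy, a conductor-like polarizable continuum model of toluene in place of the gas phase moves the barrier, counted from the complex of the two partners, by 0.3 kcal/mol: the two values count as about the same. Its second model closes the series: at B3LYP-D3(BJ)/def2-SVP, in electronic energy, the SMD (solvation model based on density) continuum model of toluene in place of the gas phase moves the barrier, counted from the complex of the two partners, by 0.2 kcal/mol: the two values count as about the same.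

The path leads on to the ring as drawn. The calculation gives a reaction energy of -33.5 kcal/mol in electronic energy between the minima at the two ends of the path at B3LYP-D3(BJ)/def2-SVP in the gas phase. The step has a reaction energy of -40.3 kcal/mol in electronic energy between the minima at the two ends of the path at ωB97M-V/def2-TZVP//B3LYP-D3(BJ)/def2-SVP in the gas phase. The blind forecast of -33.0 kcal/mol for the reaction energy in electronic energy between the minima at the two ends of the path at ωB97M-V/def2-TZVP//B3LYP-D3(BJ)/def2-SVP in the gas phase was 7.3 kcal/mol too high.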